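Two molecules start every path here: `COC(=O)C[N+:3](=[CH2:4])[O-:6]` and `CO/[CH:2]=[CH:9]/C#N`. In the one with the ester group, N3 is double-bonded to the methylene carbon C4 and single-bonded to O6, which bears the negative charge, and N3 itself bears the positive charge. The other molecule is an alkene between C2 and C9, with the methoxy group on C2 and the cyano group on C9. What has to be known before anything else? Which end of the alkene meets which end of its partner. There are two ways to pair them. One is `COC(=O)C[N+:3](=[CH2:4])[O-:6].CO/[CH:2]=[CH:9]/C#N>>COC(=O)C[N:3]1[CH2:4][C@H:2](OC)[C@@H:9](C#N)[O:6]1`: C4 joins C2 and O6 joins C9, placing the cyano-bearing carbon at oxygen. The other is `COC(=O)C[N+:3](=[CH2:4])[O-:6].CO/[CH:2]=[CH:9]/C#N>>COC(=O)C[N:3]1[CH2:4][C@H:9](C#N)[C@@H:2](OC)[O:6]1`: C4 joins C9 and O6 joins C2, placing the cyano-bearing carbon at carbon. Either way two bonds form, while C4-N3 and C2-C9 each drop to a single bond. Each pairing also comes in two forms, named endo and exo after the cyano group. That makes four paths: endo and exo with the cyano-bearing carbon at oxygen, endo and exo with the cyano-bearing carbon at carbon.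

Three things stay open. How far have the new bonds come at each transition state? How high does each barrier stand? And what goes with the barrier across the four paths?

One convention comes in here: bond orders are Wiberg bond orders in the IAO basis and charges are IAO charges, at B3LYP-D3(BJ)/def2-SVP. On all four paths the reacting atoms form a ring of five atoms at the transition state. Take the endo path with the cyano-bearing carbon at oxygen, where the optimised structure shows 1.97 Å for C4-C2 and 2.19 Å for O6-C9 at the transition state of the endo cyano-bearing carbon at oxygen path. Which of the two bonds has come further? C4-C2 is further along than O6-C9 at the transition state of the endo cyano-bearing carbon at oxygen path. And the exo form of this pairing? Its transition state has 1.99 Å for C4-C2 and 2.33 Å for O6-C9 at the transition state of the exo cyano-bearing carbon at oxygen path, and C4-C2 is further along than O6-C9 at the transition state of the exo cyano-bearing carbon at oxygen path.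

Now the other pairing. On its exo path the computed structure has 2.20 Å for C4-C9 and 2.04 Å for O6-C2 at the transition state of the exo cyano-bearing carbon at carbon path. The endo path has 2.17 Å for C4-C9 and 2.04 Å for O6-C2 at the transition state of the endo cyano-bearing carbon at carbon path, and C4-C9 and O6-C2 are about equally far along at the transition state of the endo cyano-bearing carbon at carbon path.

Where does each transition state stand along its path? The transition state of the endo cyano-bearing carbon at oxygen path is central, while the transition state of the exo cyano-bearing carbon at oxygen path is early. Likewise, the transition state of the exo cyano-bearing carbon at carbon path is early, and the transition state of the endo cyano-bearing carbon at carbon path is early.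

Bond lengths leave the heights open, and those need an energy scale. One more convention, then: unless the sentence names something else, read every energy as electronic energy at ωB97M-V/def2-TZVP on geometries from B3LYP-D3(BJ)/def2-SVP in the gas phase and every barrier as measured from the separated molecules. How high is each barrier? Set side by side, in rising order of the barrier in electronic energy above the separated molecules at ωB97M-V/def2-TZVP//B3LYP-D3(BJ)/def2-SVP in the gas phase: the exo cyano-bearing carbon at carbon path, 6.0 kcal/mol, and the endo cyano-bearing carbon at carbon path, 6.5 kcal/mol, about the same; the endo cyano-bearing carbon at oxygen path, 15.0 kcal/mol; the exo cyano-bearing carbon at oxygen path, 17.9 kcal/mol. Can the two paths with the cyano-bearing carbon at carbon be told apart? The barrier in electronic energy above the separated molecules at ωB97M-V/def2-TZVP//B3LYP-D3(BJ)/def2-SVP in the gas phase of the exo cyano-bearing carbon at carbon path and that of the endo cyano-bearing carbon at carbon path lie 0.5 kcal/mol apart, which counts as about the same. The exo cyano-bearing carbon at carbon path and the endo cyano-bearing carbon at carbon path lie too close to name a winner. What separates the two pairings? The barrier in electronic energy above the separated molecules at ωB97M-V/def2-TZVP//B3LYP-D3(BJ)/def2-SVP in the gas phase of the endo cyano-bearing carbon at oxygen path lies 9.0 kcal/mol above that of the exo cyano-bearing carbon at carbon path. The barrier in electronic energy above the separated molecules at ωB97M-V/def2-TZVP//B3LYP-D3(BJ)/def2-SVP in the gas phase of the exo cyano-bearing carbon at carbon path lies 11.9 kcal/mol below that of the exo cyano-bearing carbon at oxygen path.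

What differs at the transition states themselves? Start with the alkene carbons. The calculation has a charge of -0.27 e on C9 at the transition state of the exo cyano-bearing carbon at carbon path and a charge of 0.16 e on C2. Across the fork, the structure carries a charge of -0.20 e on C9 at the transition state of the endo cyano-bearing carbon at oxygen path and a charge of 0.07 e on C2.

And the atom that closes the ring from the other end? In rising order of the charge on O6 at the transition state: the endo cyano-bearing carbon at carbon path, -0.46 e, and the exo cyano-bearing carbon at carbon path, -0.46 e, about the same; the exo cyano-bearing carbon at oxygen path, -0.41 e, and the endo cyano-bearing carbon at oxygen path, -0.39 e, about the same. Does the charge on O6 at the transition state go along with the barrier? Among the four paths, in every pair that differs in both, the lower barrier in electronic energy above the separated molecules at ωB97M-V/def2-TZVP//B3LYP-D3(BJ)/def2-SVP in the gas phase goes with the more negative charge on O6 at the transition state; in one further pair the barrier differs though that charge does not.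

Now the drawn products: `COC(=O)CN1C[C@H](OC)[C@@H](C#N)O1` and `COC(=O)CN1C[C@H](C#N)[C@@H](OC)O1`, each with a ring of five atoms. In rising order of the reaction energy in electronic energy between the separate, relaxed molecules of the two sides at ωB97M-V/def2-TZVP//B3LYP-D3(BJ)/def2-SVP in the gas phase: the endo cyano-bearing carbon at carbon path, -38.7 kcal/mol, and the exo cyano-bearing carbon at carbon path, -38.7 kcal/mol, about the same; the endo cyano-bearing carbon at oxygen path, -26.8 kcal/mol, and the exo cyano-bearing carbon at oxygen path, -26.8 kcal/mol, about the same. Does the reaction energy go along with the barrier here? Among the four paths, in every pair that differs in both, the lower barrier in electronic energy above the separated molecules at ωB97M-V/def2-TZVP//B3LYP-D3(BJ)/def2-SVP in the gas phase goes with the lower reaction energy between the separate, relaxed molecules of the two sides; in one further pair the barrier differs though the reaction energy does not.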